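`C[C:5](=O)[O:4]/[CH:7]=[N:9]/c1ccco1`

I can see that N9-C5 has to be made and O4-C5 has to be broken in `C[C:5](=O)[O:4]/[CH:7]=[N:9]/c1ccco1>>C[C:5](=O)[N:9](c1ccco1)[CH:7]=[O:4]`, but what are the two molecules, and what else is redrawn around those atoms?

As drawn, from left to right, this step is a Mumm rearrangement.

Take the left-hand molecule atom by atom. C5 is the carbonyl carbon of an acetyl group, and a single bond joins it to O4. O4 has a second single bond, to C7, a carbon that bears one hydrogen, and C7 is double-bonded to N9. N9 carries a furan ring, a five-membered ring attached through the carbon next to the ring oxygen. Neither molecule has a formal charge.

Now the right-hand molecule. N9-C5 is the new bond, and O4-C5 is lost, so C5 has exchanged its oxygen partner O4 for the nitrogen N9. Both of these changes fall on the acetyl carbon, and O4 and N9 are the two atoms attached to C7. That carbon is redrawn as well: C7-O4 rises to a double bond, and C7-N9 drops to a single bond. O4 is now bonded to C7 alone, as the oxygen of a formyl group. N9 is bonded by single bonds to C5, to C7 and to the furan ring, and has no double bond left.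

In this class one molecule becomes another; energies, geometries and harmonic frequencies alike come from B3LYP-D3(BJ)/def2-SVP, gas phase; both reaction energies are differences between the reactant and the product, each at its lowest located minimum, product side less reactant side.

The correction of this step is +0.6 kcal/mol: its reaction energy is -11.6 kcal/mol in electronic energy and -11.0 kcal/mol with zero-point energy.

The correction is a change in zero-point energy, the energy that every vibration keeps even at absolute zero: no molecule is gained or lost here, so the correction reflects stiffer or softer vibrations, not more or fewer of them.

Over all 14,077 computed steps in which one molecule becomes another, whatever their class, none larger than 26 non-hydrogen atoms, the correction has a median of 0.0 kcal/mol, and four in five lie between -0.9 kcal/mol and +1.8 kcal/mol; where no class is known, nothing is added to the electronic reaction energy; keep a margin of 1.8 kcal/mol.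

Narrowed to this class (147 counted steps) the median correction is +0.9 kcal/mol and four in five fall between +0.4 kcal/mol and +1.1 kcal/mol; this step's own correction lies inside that range.

For a further step of the class: add 0.9 kcal/mol to its electronic reaction energy to obtain the one with zero-point energy; margin 0.5 kcal/mol (how far that range reaches from its median); neither margin says how accurate a reaction energy is at this level: each measures the spread of the correction.

Worked on this step, the rule by the count of molecules keeps -11.6 kcal/mol; computed: -11.0 kcal/mol; 0.6 kcal/mol apart, inside the count's margin of 1.8 kcal/mol.

Worked with the class's median, -11.6 kcal/mol plus 0.9 kcal/mol comes to -10.7 kcal/mol, 0.3 kcal/mol from the computed -11.0 kcal/mol, inside the class's margin of 0.5 kcal/mol; here the class's rule comes nearer.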